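The forecaster could see the drawn structures, the bonds that change, and the method and medium that would be used. It could not see any energy, any length or any bond order from the calculation.

What do the structures say? In the reactant `[H]/N=[CH:2]/[N:4](O)[C:6](C)=O` the nitrogen N4 carries a hydroxyl group, the acetyl carbon C6 and the carbon C2, which bears the hydrogen H2. The products are `C[CH:6]=O` and `N=[C:2]=[N:4]O`. C2-H2 breaks, N4-C6 breaks, and C6-H2 forms. The atoms C2, N4, C6 and H2 close a ring of four atoms at the transition state.

How high should the barrier be? The forecaster reasoned that a hydrogen shift through so small a ring would have poor orbital overlap and would be costly. It reasoned further that N4 would give up its conjugation with the carbonyl group as the acetyl carbon departs, and that the new cumulene would offer no special stabilisation. The hydroxyl group on N4 was expected to help somewhat through its lone pair, and the methyl group was expected to change nothing. The forecaster concluded that the climb would be a costly one.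

What should the geometry look like? The forecaster pictured the hydrogen roughly midway between its two carbons. It expected the bond from N4 to the acetyl carbon to be stretched beyond an ordinary single bond. The forecaster thought that the reaction would cost energy overall, so it expected a transition state that leans toward the products, and it guessed late.

Now the hydrogen. It starts with C2-H2 at 1.10 Å at the reactant end of the path. The optimised saddle point has C2-H2 at 1.26 Å at the transition state and C6-H2 at 1.47 Å. On the new bond to the acetyl carbon: the forecast of 1.35 Å for C6-H2 was 0.12 Å too short, which counts as a hit.

Next comes the bond between nitrogen and acetyl carbon. The path begins with N4-C6 at 1.40 Å at the reactant end of the path, and the saddle point shows N4-C6 at 2.36 Å at the transition state. The forecast of 1.95 Å for N4-C6 was 0.41 Å too short.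

How far have the bonds come? A word on terms is needed: by bond order is meant the Wiberg bond order in the IAO basis, by charge the IAO charge, at B3LYP-D3(BJ)/def2-SVP. In the calculation, N4-C6 has made 85% of its change in bond order at the transition state. For the two bonds to hydrogen, C2-H2 has made 40% of its change in bond order, and C6-H2 has made 36% of its change in bond order. The ring bond that stays, N4-C2, is found with an N4-C2 bond order of 1.50. Over the whole set, on average the three forming and breaking bonds stand at 54% of their change in bond order. As to where the saddle point lies along the path, the blind forecast that the transition state would be late does not hold: the transition state is central.

What moves at the top of the path? The structure has a single imaginary frequency of 796i cm-1. Within that mode, of the stretching of the three forming and breaking bonds in the imaginary mode, C6-H2 makes up 74%, and of the stretching of the three forming and breaking bonds in the imaginary mode, N4-C6 makes up 0%.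

How high is the climb? The convention comes before the number: unless something else is named, an energy here is an electronic energy at ωB97M-V/def2-TZVP on geometries from B3LYP-D3(BJ)/def2-SVP in the gas phase, and a barrier is counted from the minimum at the reactant end of the path. Between the two ends the calculation finds a reaction energy in electronic energy between the minima at the two ends of the path at ωB97M-V/def2-TZVP//B3LYP-D3(BJ)/def2-SVP in the gas phase that comes to 33.9 kcal/mol. The step has an 83.3 kcal/mol barrier in electronic energy above the minimum at the reactant end of the path at ωB97M-V/def2-TZVP//B3LYP-D3(BJ)/def2-SVP in the gas phase. Set against that number, the blind forecast of 55.0 kcal/mol for the barrier in electronic energy above the minimum at the reactant end of the path at ωB97M-V/def2-TZVP//B3LYP-D3(BJ)/def2-SVP in the gas phase was 28.3 kcal/mol too low.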